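`Fc1cccc(/[N:1]=[CH:3]/[C:9]2=[C:8]([CH3:5])CCC2)c1>>Fc1cccc([NH:1]/[CH:3]=[C:9]2/CCC[C:8]2=[CH2:5])c1`

`C1CC(/[N:1]=[CH:3]/[C:9]2=[C:8]([CH3:5])CCC2)C1>>C1CC([NH:1]/[CH:3]=[C:9]2/CCC[C:8]2=[CH2:5])C1`

The two reactions drawn here belong to one class: read from left to right, each is a [1,5] sigmatropic shift of hydrogen from a methyl group, cis to the imine carbon and facing the lone pair of nitrogen, to the nitrogen of a 1-azadiene, giving a dienamine.

The one change between the two structures is the group on N1: the 3-fluorophenyl member has a 3-fluorophenyl group there, the cyclobutyl member a cyclobutyl group. Nothing else differs in the drawings, and the labels run alike in both. Each reactant is an imine: N1 is double-bonded to C3, which carries one hydrogen and is joined to C9. C9 and C8 are the two alkene carbons of a carbocycle, and C8 carries the methyl carbon C5, with H5 on it as the hydrogen that shifts. That carbocycle is a five-membered ring with three unlabelled methylene carbons. In both reactions H5-N1 forms and H5-C5 breaks. C5-C8 rises to a double bond and C9-C3 rises to a double bond; C8-C9 drops to a single bond and C3-N1 drops to a single bond. The varied group sits directly on N1, the atom that gains H5, and is attached through one ring carbon. In the 3-fluorophenyl member the fluorine stands meta to the ring carbon attached to N1. The cyclobutyl group is a saturated four-membered ring. Neither group has a bond that forms or breaks as drawn. Each product is a dienamine: N1 carries the former H5, C3 and its group, and C5 is a methylene end on the ring.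

Every barrier below is an electronic energy at B3LYP-D3(BJ)/def2-SVP; one set of geometries, from the gas phase, serves both media; at 1.0 kcal/mol or less a gap counts as too close to call; both members' barriers are counted from the reactant at its lowest located minimum.

The 3-fluorophenyl member comes to a barrier of 28.3 kcal/mol in the gas phase, the cyclobutyl member to one of 29.4 kcal/mol; between the two lies a gap of 1.1 kcal/mol, the 3-fluorophenyl member being the lower.

In a conductor-like polarizable continuum model of toluene, the 3-fluorophenyl member has a barrier of 29.0 kcal/mol and the cyclobutyl member one of 30.0 kcal/mol, a gap of 1.0 kcal/mol: too close to call.

The 3-fluorophenyl member's barrier moves by +0.7 kcal/mol from the gas phase to the conductor-like model of toluene, the cyclobutyl member's by +0.6 kcal/mol; the gap between the two, counted as the cyclobutyl member's barrier less the 3-fluorophenyl member's, changes from +1.1 kcal/mol to +1.0 kcal/mol, by 0.1 kcal/mol.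

Across 163 counted pairs of 135 reactions in this class, a gap moves by 0.2 kcal/mol in the median where a barrier moves by 0.2 kcal/mol (sizes alone), and by 0.6 kcal/mol or less in eight pairs of ten; where the gap is called in the gas phase, in 91 pairs, the order holds in the conductor-like model of toluene in 86, turns in none and is too close to call in 5; this pair is one of those counted.

For a further pair of this class, the gap in the conductor-like model of toluene is usually found within 0.6 kcal/mol of the gap in the gas phase; a barrier by itself moves by 0.2 kcal/mol in the median, no further than a gap (0.2 kcal/mol); what is counted is what the change of medium does to a pair's gap, not the error of the continuum model.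

For this pair the gap's move is 0.1 kcal/mol: within the 0.6 kcal/mol that covers eight cases of ten; and the order that is called in the gas phase cannot be called in the conductor-like model of toluene.

How often such an estimate holds was counted on some computed cases of the class; for further cases it may hold less often.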